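`COC(OC)[C:8]1([Se@@:2](C)=[O:9])CC[CH2:6]1>>COC(OC)[C:8]1=[CH:6]CC1.C[Se:2][OH:9]`

`C[Se@:2](=[O:9])[C:8]1(c2cccnc2)CC[CH2:6]1>>C[Se:2][OH:9].c1cncc([C:8]2=[CH:6]CC2)c1`

The pair shown is made of two reactions of a single class: each time, from left to right as drawn, a selenoxide syn elimination.

Both reactions share one core on the left-hand side: a four-membered carbon ring in which C8 carries a selenium atom, Se2, and its ring neighbour C6 carries H6. Se2 bears a methyl group and a doubly bonded oxygen atom, O9. Each left-hand side is one molecule, and each right-hand side holds two. One of these is a four-membered ring with a double bond between C6 and C8; the other is a small molecule in which a methyl group stands on Se2, Se2 is bound to O9, and O9 is bound to the former H6. In both members H6-O9 forms, H6-C6 breaks and C8-Se2 breaks. C6-C8 rises to a double bond, and Se2-O9 drops to a single bond. The one group changed is the substituent on C8. In the dimethoxymethyl member it is a carbon atom bearing two methoxy groups and one hydrogen atom. In the 3-pyridyl member it is a pyridine ring, joined to C8 through the ring carbon two bonds from the nitrogen atom. On the left-hand side this group stands on C8, the atom that holds Se2, and next to C6. On the right-hand side it stands on C8, one end of the new double bond.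

Two reaction energies within 1.0 kcal/mol of each other are too close to call; otherwise the more negative one is named as the lower; one definition serves both members: right-hand side less left-hand side, taken between the separate, relaxed molecules of the two sides; only the kind of energy changes; level and medium stay B3LYP-D3(BJ)/def2-SVP and the gas phase; the same structures, optimised at B3LYP-D3(BJ)/def2-SVP, are used for both kinds of energy, and the harmonic frequencies come from that level; each free energy is that of ideal gases at 1 atm and 298.15 K; one molecule ends as two in both reactions: translation and rotation are gained at the cost of vibration, a gain of entropy that the free energy counts and the electronic energy does not.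

The dimethoxymethyl member's reaction energy in electronic energy amounts to 6.4 kcal/mol, the 3-pyridyl member's to 5.3 kcal/mol; the 3-pyridyl member's reaction energy is the lower of the two, by 1.1 kcal/mol.

In free energy the reaction energy of the dimethoxymethyl member is -9.0 kcal/mol and that of the 3-pyridyl member -10.1 kcal/mol: the 3-pyridyl member is lower in reaction energy by 1.1 kcal/mol.

The difference, the 3-pyridyl member's reaction energy less the dimethoxymethyl member's, is what a formal exchange would cost or give: the 3-pyridyl member's reaction forwards together with the dimethoxymethyl member's backwards.

From electronic energy to free energy, -15.4 kcal/mol is the shift of the dimethoxymethyl member's reaction energy and -15.4 kcal/mol that of the 3-pyridyl member's: the difference stays at -1.1 kcal/mol, the same to the tenth.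

In this class, where 67 pairs of 71 reactions are counted, the median sizes are 15.4 kcal/mol for the shift of a reaction energy and 0.7 kcal/mol for the change of a difference; in eight pairs out of ten the change stays at 1.5 kcal/mol or less; 49 pairs can be ranked in electronic energy, and in free energy the ranking is unchanged in 42, reversed in 1 and lost, as too close, in 6; this pair was itself counted for the class.

On a further pair from this class, the difference in electronic energy serves as the estimate in free energy, to within 1.5 kcal/mol eight times out of ten; of the 49 ranked pairs the ranking survives in 42; one reaction energy alone shifts by 15.4 kcal/mol in the median, at least double the 0.7 kcal/mol of a difference; agreement between the two settings is counted; the accuracy of the harmonic treatment is a separate matter.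

The rule holds exactly here: the difference is the same to the tenth at both settings; and the 3-pyridyl member keeps the lower reaction energy from electronic energy to free energy.

How often such an estimate holds was counted on some computed cases of the class; for further cases it may hold less often.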